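`O=[C:9]=[C:2](F)F.FC(F)(F)[C:6]#[CH:1]`

Two fluorines sit on C2 and a trifluoromethyl group sits on C6 in the step as drawn: `O=[C:9]=[C:2](F)F.FC(F)(F)[C:6]#[CH:1]>>O=[C:9]1[C:2](F)(F)[C:6](C(F)(F)F)=[CH:1]1`. The step drawn here, read from left to right, is a [2+2] cycloaddition of a ketene with an alkyne to a cyclobutenone. The ketene `O=[C:9]=[C:2](F)F` has C9 in the middle, double-bonded on one side to oxygen and on the other to C2. The alkyne `FC(F)(F)[C:6]#[CH:1]` has C1 as its terminal carbon, carrying one hydrogen, and C6 as the inner carbon of the triple bond. The cyclobutenone `O=[C:9]1[C:2](F)(F)[C:6](C(F)(F)F)=[CH:1]1` contains a four-membered ring made up entirely of carbon, with a carbonyl group as one ring member. Every atom of both starting molecules is present in this product. Two bonds form, C2-C6 and C9-C1, and each joins a carbon of the ketene to a carbon of the alkyne. C2-C6 links the carbon bearing the two fluorines to the carbon bearing the trifluoromethyl group, and these two carbons stand side by side in the ring. C9-C1 links the carbonyl carbon to the carbon bearing the hydrogen. C2-C9 drops to a single bond, and C2 then has four single bonds. C1-C6, a triple bond on the left, is drawn as the double bond of the ring on the right.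

The geometries come from B3LYP-D3(BJ)/def2-SVP and stay the same at both levels; by reaction energy is meant the difference between the separate, relaxed molecules of the two sides; the energies are electronic, in the gas phase. For this step the calculation gives a reaction energy of -73.4 kcal/mol at B3LYP-D3(BJ)/def2-SVP and of -67.1 kcal/mol at B3LYP-D3(BJ)/def2-TZVP; the shift is +6.3 kcal/mol. Over 76 counted steps of this class, shifts run from +5.9 kcal/mol to +8.0 kcal/mol in eight cases of ten, with a median of +7.1 kcal/mol; this step, one of those counted, lies inside that span. As to a further step of the class, the estimate of the reaction energy at B3LYP-D3(BJ)/def2-TZVP is the value at B3LYP-D3(BJ)/def2-SVP plus 7.1 kcal/mol; the margin is 1.2 kcal/mol, that span's farthest reach from its median; it is the shift's spread that the margin measures: how near either level comes to the true value is another matter. Applied to this step, the rule turns -73.4 kcal/mol into -66.3 kcal/mol (plus 7.1 kcal/mol); the calculation at B3LYP-D3(BJ)/def2-TZVP has -67.1 kcal/mol; the difference, 0.8 kcal/mol, is inside the margin.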